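`Cl[c:3]1o[cH:6][cH:1][cH:7]1.CC(=O)OC[CH:9]=[O:4]>>CC(=O)OC[C@@H:9]1[C@H:6]2O[C@:3](Cl)([CH:7]=[CH:1]2)[O:4]1`

`CO[c:3]1o[cH:6][cH:1][cH:7]1.CC(=O)OC[CH:9]=[O:4]>>CO[C@@:3]12O[C@@H:6]([CH:1]=[CH:7]1)[C@@H:9](COC(C)=O)[O:4]2`

The two reactions shown share their class: either one, taken from left to right as drawn, is a hetero-Diels-Alder reaction of a diene with a heterodienophile.

The single change between the two drawings is the group on C3: a chloro group in the chloro member, a methoxy group in the methoxy member. The left-hand side of each reaction holds two molecules: a furan that carries this group on C3, and an aldehyde with C9 as its carbonyl carbon, O4 as its carbonyl oxygen and an acetoxymethyl group on C9. The right-hand side holds one bicyclic molecule. Two bonds form, C6-C9 and C3-O4, and they close a six-membered ring of C3, O4, C9, C6, C1 and C7. The C9-O4 double bond drops to a single bond. In the furan, C6-C1 and C7-C3 each drop to a single bond, and C1-C7 rises to a double bond. On the left-hand side, the changed group sits directly on C3, an atom of the C7-C3 double bond. On the right-hand side, it sits on the same atom, which is now an end of the new C3-O4 bond. Neither atom of the other new bond, C6-C9, carries the group.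

What is compared throughout is the electronic reaction energy in the gas phase; the structures of reactants and products were optimised once, at B3LYP-D3(BJ)/def2-SVP, and both levels use them; which member has the lower, that is the more negative, reaction energy is said only for differences above 1.0 kcal/mol; either member's reaction energy is a difference between the separate, relaxed molecules of the two sides: right-hand side less left-hand side.

At B3LYP-D3(BJ)/def2-SVP the chloro member shows a reaction energy of 0.8 kcal/mol, the methoxy member one of -4.7 kcal/mol: a difference of 5.5 kcal/mol, and the methoxy member lies lower.

At ωB97M-V/def2-TZVP, -3.4 kcal/mol is computed as the reaction energy of the chloro member, -8.5 kcal/mol as that of the methoxy member: the methoxy member is lower in reaction energy by 5.1 kcal/mol.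

Subtracting the chloro member's reaction energy from the methoxy member's gives the energy of a formal exchange: the methoxy member's reaction forwards, the chloro member's backwards.

The chloro member's reaction energy shifts by -4.2 kcal/mol between B3LYP-D3(BJ)/def2-SVP and ωB97M-V/def2-TZVP; the methoxy member's shifts by -3.8 kcal/mol; that takes the difference from -5.5 kcal/mol to -5.1 kcal/mol: a change of 0.4 kcal/mol.

For 1,499 counted pairs from 1,358 reactions of the class, by size, reaction energies shift by 1.3 kcal/mol in the median and differences change by 0.5 kcal/mol; eight in ten differences change by no more than 1.3 kcal/mol; for the 1,075 pairs that can be ranked at B3LYP-D3(BJ)/def2-SVP, the ranking at ωB97M-V/def2-TZVP is the same in 960, reversed in 2 and too close to call in 113; this pair is one of the pairs counted for the class.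

Given a further pair from this class, take the difference at ωB97M-V/def2-TZVP to be its value at B3LYP-D3(BJ)/def2-SVP: within 1.3 kcal/mol of that value eight times out of ten; of the 1,075 ranked pairs the ranking survives in 960; for a single reaction energy the median shift is 1.3 kcal/mol: at least twice a difference's 0.5 kcal/mol; agreement between the two settings is counted; the accuracy of either level is a separate matter.

This pair: a change of 0.4 kcal/mol in the difference, within the 1.3 kcal/mol that covers eight pairs in ten; the ranking is the same both times: the methoxy member lies lower at B3LYP-D3(BJ)/def2-SVP and at ωB97M-V/def2-TZVP.

How often such an estimate holds was counted on some computed cases of the class; for further cases it may hold less often.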